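Student: How close can somebody come to the transition state of this cycloaddition with nothing but the drawn structures to go on?

The forecaster could see the two molecules, the product, the list of bonds that change, the method and the medium, and the questions asked. It could see no energy, no length and no bond order. Let me name the molecules, then retell its reasoning, then go through the results one by one.

In the calculation, partner A is `CC(=O)[CH:8]=[N+:4]=[N-:9]`, which bears N4, C8 and N9, and partner B is `C/[CH:3]=[CH:1]/[N+](=O)[O-]`, which bears C1 and C3. The whole step is `CC(=O)[CH:8]=[N+:4]=[N-:9].C/[CH:3]=[CH:1]/[N+](=O)[O-]>>CC(=O)[C@@H:8]1[N:4]=[N:9][C@@H:1]([N+](=O)[O-])[C@@H:3]1C`. Reading the drawing, C8 carries the acetyl group, C1 carries the nitro group and C3 carries a methyl group. C8-C3 forms and N9-C1 forms, so a ring closes in the product, and it has five members as drawn.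

Now the reasoning. The forecaster thought that C8 would carry the nucleophilic character of its molecule. It reasoned that the nitro group should polarize the double bond, so that C3 would be the place for such an attack. The forecaster argued that the acetyl group would blunt the reactivity of C8, and it thought that this should add to the barrier. It expected the nitro group on the other molecule to compensate for that. The methyl group on C3 was thought to add a further small cost. The forecaster concluded that the electronic asymmetry should give a lopsided transition state. It expected the contact from C8 to be the shorter one and the contact from N9 to remain long. From this it inferred that the saddle point should lie early on the path. For the barrier, the forecaster assumed that counting from the complex would leave some loss of freedom and the deformation of both molecules still to pay.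

That is all one gets from the drawing. Next come the geometry and the verdicts, each at its number. The optimised saddle point has a single imaginary frequency of 446i cm-1, and its reacting atoms form a ring of five atoms, with the acetyl carbonyl group in the s-trans arrangement relative to the reacting C8-N4 double bond. In it we find C8-C3 measuring 2.10 Å at the transition state. On this carbon-carbon distance, the forecast of 2.25 Å for C8-C3 was 0.15 Å too long, which counts as a hit. The other new contact is N9-C1 measuring 2.29 Å. The forecast of 2.75 Å for N9-C1 was 0.46 Å too long. For scale, the finished ring has C8-C3 measuring 1.55 Å at the product end of the path and N9-C1 measuring 1.50 Å.

A length alone tells you where the atoms are; how much bonding is there is a separate question. A convention before we go on: bond orders are Wiberg bond orders in the IAO basis and charges are IAO charges, at B3LYP-D3(BJ)/def2-SVP. By that count, C8-C3 stands at 46% of its change in bond order at the transition state, and N9-C1 stands at 30% of its change in bond order. Over the pair, on average the two forming bonds stand at 38% of their change in bond order. As for the place of the saddle point on the path, the blind forecast that the transition state would be early holds: the saddle point is early. The calculation also says that along the path the bonds change in one stage.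

You may ask what the two molecules pay to get there, and for that we need energies and their convention: barriers are counted from the complex of the two partners; unless something else is named they are given in free energy (low modes after Grimme, 1 atm), in the gas phase, at ωB97M-V/def2-TZVP//B3LYP-D3(BJ)/def2-SVP. Splitting the electronic barrier into its parts, the 23.1 kcal/mol of electronic energy to distort partner A, the 12.4 kcal/mol of electronic energy to distort partner B and the electronic interaction energy of -23.4 kcal/mol between them add up to the barrier of 12.1 kcal/mol in electronic energy above the separated molecules at B3LYP-D3(BJ)/def2-SVP in the gas phase. That is a different kind of energy from a different starting point than the one asked for. The reaction itself has a reaction energy in free energy (low modes after Grimme, 1 atm) between the minima at the two ends of the path at ωB97M-V/def2-TZVP//B3LYP-D3(BJ)/def2-SVP in the gas phase that comes to -14.4 kcal/mol. The climb to the saddle point comes out as a 24.6 kcal/mol barrier in free energy (low modes after Grimme, 1 atm) above the complex of the two partners at ωB97M-V/def2-TZVP//B3LYP-D3(BJ)/def2-SVP in the gas phase. Set against that figure, the blind forecast of 18.0 kcal/mol for the barrier in free energy (low modes after Grimme, 1 atm) above the complex of the two partners at ωB97M-V/def2-TZVP//B3LYP-D3(BJ)/def2-SVP in the gas phase was 6.6 kcal/mol too low.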